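`c1coc([C:4](=[O:5])[SiH3:6])n1>>c1coc([C:4][O:5][SiH3:6])n1`.

`Cc1ccc([C:4](=[O:5])[SiH3:6])cc1>>Cc1ccc([C:4][O:5][SiH3:6])cc1`.

The two reactions drawn here belong to one class: read from left to right, each is a 1,2-shift of silicon from carbon to oxygen in an acylsilane.

The single change between the two structures is the group on C4: the oxazol-2-yl member carries an oxazol-2-yl ring there, and the 4-methylphenyl member carries a 4-methylphenyl ring. The oxazole ring has five members, among them one oxygen and one nitrogen atom, and the ring carbon bonded to the carbonyl carbon stands between these two heteroatoms. The benzene ring has six carbon atoms, and its methyl group stands para to the ring carbon bonded to the carbonyl carbon. In each reactant, C4 is double-bonded to O5 and singly bonded to Si6, and Si6 carries three hydrogen atoms. In both reactions the Si6-O5 bond forms, the Si6-C4 bond breaks and C4-O5 drops to a single bond. The varied group thus stands directly on an atom of the breaking bond. Each product is a siloxycarbene: O5 links Si6 to C4, and C4 has two bonds, one to O5 and one to the ring.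

The geometries come from B3LYP-D3(BJ)/def2-SVP for both levels; a barrier means, for both members, the height above the reactant at its lowest located minimum; the numbers compared are electronic energies in the gas phase; two barriers that lie 1.0 kcal/mol or less apart count as too close to call. At B3LYP/def2-SVP the barrier is 38.4 kcal/mol for the oxazol-2-yl member and 33.2 kcal/mol for the 4-methylphenyl member; the gap is 5.2 kcal/mol, and the lower barrier is the 4-methylphenyl member's. The barriers at B3LYP-D3(BJ)/def2-SVP are 39.4 kcal/mol for the oxazol-2-yl member and 34.6 kcal/mol for the 4-methylphenyl member: the 4-methylphenyl member has the lower one, by 4.8 kcal/mol. The change from B3LYP/def2-SVP to B3LYP-D3(BJ)/def2-SVP moves the oxazol-2-yl member's barrier by +1.0 kcal/mol and the 4-methylphenyl member's by +1.4 kcal/mol; taken as the 4-methylphenyl member's barrier less the oxazol-2-yl member's, the gap is -5.2 kcal/mol at B3LYP/def2-SVP and -4.8 kcal/mol at B3LYP-D3(BJ)/def2-SVP, a move of 0.4 kcal/mol. For the 98 pairs counted in this class, which 80 reactions make up, the median size of a barrier's move is 1.6 kcal/mol, that of a gap's move 0.3 kcal/mol; 0.5 kcal/mol or less holds for eight of ten gaps; of the 61 pairs whose gap is called at B3LYP/def2-SVP, the order is kept at B3LYP-D3(BJ)/def2-SVP by 56, turned round by none and too close to call for 5; the count holds this pair too. Where a further pair of the class comes in, the gap at B3LYP/def2-SVP carries over to B3LYP-D3(BJ)/def2-SVP as it is, within 0.5 kcal/mol in eight cases of ten; the barriers themselves move at least twice as far: 1.6 kcal/mol in the median against 0.3 kcal/mol; none of these numbers says how accurate either level is. This pair's gap moves by 0.4 kcal/mol, within the 0.5 kcal/mol that eight of ten keep; the order of the two holds, with the 4-methylphenyl member the lower at B3LYP/def2-SVP as at B3LYP-D3(BJ)/def2-SVP.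

How often such an estimate holds was counted on some computed cases of the class; for further cases it may hold less often.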